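`C[CH:6](C)[C@H:7](N)[CH:3]=O`

Student: how high is the barrier for this fragmentation, and how far does the number depend on the level at which it is evaluated?

Tutor: Start with the ring of four atoms that the reacting centres form at the saddle point: H6, C6, C7 and C3. Read the reactant `C[CH:6](C)[C@H:7](N)[CH:3]=O` with that ring in mind. C6 is the carbon that carries the two methyl groups and H6. Its neighbour C7 carries the amino group and the aldehyde carbon C3. The products are `C[C:6](C)=[CH:7]N` and `O=[CH2:3]`, and setting them beside the reactant tells you what has to happen. C6-H6 breaks. C7-C3 breaks. C3-H6 forms, so the hydrogen ends up on the carbon that was the aldehyde carbon, and that fragment leaves as the small carbonyl product. C7-C6 rises to a double bond in the fragment that keeps the amino group. Two bonds break and one forms, all in the same step.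

Now to your question, which splits into several. What does the passage through this ring cost? What does the step cost from one end to the other? And what becomes of both numbers when other levels are applied to the same optimised structures? One convention has to stand in front of any energy: barriers are counted from the minimum at the reactant end of the path; unless something else is named they are given in electronic energy, in the gas phase, at B3LYP-D3(BJ)/def2-SVP.

At the geometry's own level, the saddle point comes with a barrier of 64.5 kcal/mol in electronic energy above the minimum at the reactant end of the path at B3LYP-D3(BJ)/def2-SVP in the gas phase. For the whole step the same calculation yields a reaction energy of 17.7 kcal/mol in electronic energy between the minima at the two ends of the path at B3LYP-D3(BJ)/def2-SVP in the gas phase.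

Two other levels remain to be asked. The single points of one of them lead to a barrier of 68.2 kcal/mol in electronic energy above the minimum at the reactant end of the path at M06-2X/def2-TZVP//B3LYP-D3(BJ)/def2-SVP in the gas phase. Set against the starting level, in electronic energy in the gas phase, the change from B3LYP-D3(BJ)/def2-SVP to M06-2X/def2-TZVP//B3LYP-D3(BJ)/def2-SVP raises the barrier, counted from the minimum at the reactant end of the path, by 3.7 kcal/mol. For the step as a whole this level has a reaction energy of 19.6 kcal/mol in electronic energy between the minima at the two ends of the path at M06-2X/def2-TZVP//B3LYP-D3(BJ)/def2-SVP in the gas phase.

The remaining level assigns the saddle point a barrier of 68.1 kcal/mol in electronic energy above the minimum at the reactant end of the path at ωB97M-V/def2-TZVP//B3LYP-D3(BJ)/def2-SVP in the gas phase. With it comes a reaction energy of 20.9 kcal/mol in electronic energy between the minima at the two ends of the path at ωB97M-V/def2-TZVP//B3LYP-D3(BJ)/def2-SVP in the gas phase. As for the difference you asked about, in electronic energy in the gas phase, the change from B3LYP-D3(BJ)/def2-SVP to ωB97M-V/def2-TZVP//B3LYP-D3(BJ)/def2-SVP raises the barrier, counted from the minimum at the reactant end of the path, by 3.6 kcal/mol.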